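What sits at the reacting atoms can be read off the drawing: `O=c1o[cH:4][cH:8][c:2](-c2ccccc2)[cH:6]1.CC(=O)[C:9]#[CH:7]>>CC(=O)[C:9]1=[CH:7][C@@H:4]2OC(=O)[C@H:6]1[C:2](c1ccccc1)=[CH:8]2`.

As drawn, from left to right, this step is a Diels-Alder reaction of a 2-pyrone with an alkyne.

Which groups stand on the reacting atoms of the pyrone? In `O=c1[cH:6][c:2](-c2ccccc2)[cH:8][cH:4]o1` the six-membered ring holds one oxygen, and a carbonyl carbon is joined to it. C4 bears a hydrogen and is bonded to the ring oxygen. C6 bears a hydrogen and is bonded to the carbonyl carbon. C2 carries the phenyl group and is bonded to C6. C8 bears a hydrogen and lies between C2 and C4.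

And the alkyne? In `[CH:7]#[C:9]C(C)=O` the triple bond is C9-C7. C7 is the terminal carbon and bears a hydrogen. C9 carries the acetyl group, whose carbonyl carbon is bonded directly to it.

Which bonds form? Two do: C6-C9 and C4-C7. Each joins a ring carbon of the pyrone to a carbon of the alkyne. As drawn, no bond breaks.

Which bonds change their order? C6-C2 drops to a single bond, and C8-C4 drops to a single bond. C2-C8 rises to a double bond. C9-C7 is a triple bond in the alkyne and a double bond in the product.

What is new in `CC(=O)[C:9]1=[CH:7][C@H:4]2[CH:8]=[C:2](c3ccccc3)[C@@H:6]1C(=O)O2`? C4 and C6 are now bridgeheads, each bearing a hydrogen, and three two-atom bridges link them: the ring ester, C8 and C2 with their double bond, and C7 and C9 with theirs. The phenyl group stands on C2 and the acetyl group on C9.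

Barriers from the separated molecules, in electronic energy, in the gas phase, on geometries optimised at B3LYP-D3(BJ)/def2-SVP.

Between B3LYP-D3(BJ)/def2-SVP and B3LYP-D3(BJ)/def2-TZVP this step's barrier moves by +3.4 kcal/mol: from 13.9 kcal/mol to 17.3 kcal/mol.

Eight of ten of the 77 steps of its class computed alike show a move between +3.1 kcal/mol and +4.6 kcal/mol, with a median of +3.7 kcal/mol: this step lies inside that span.

What to allow for on a next step of this class computed alike: 0.9 kcal/mol around the barrier at B3LYP-D3(BJ)/def2-SVP with the class's median added, as in eight of ten or more of these steps.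

For this step too the sum came within the allowance: 17.6 kcal/mol, 0.3 kcal/mol from its barrier at B3LYP-D3(BJ)/def2-TZVP; without the median added the miss is 3.4 kcal/mol; this step is itself among the 77 steps counted.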